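Both reactants share one skeleton. In `[H]/N=[C:1](C)\[C:3](O)=[C:4](\N)[O:7]C` the imine carbon C1 carries a methyl group and is bonded to C3. C3 bears a hydroxy group and is double-bonded to C4, and C4 holds the methoxy oxygen O7. The remaining place on C4 is taken by an amino group here and by a methyl group in `[H]/N=[C:1](C)\[C:3](O)=[C:4](\C)[O:7]C`. The varied group thus sits directly on an atom that gives up a bond.

What has to happen? C1-O7 forms, C3-C1 breaks and C4-O7 breaks, and the reacting atoms make a ring of four atoms at the transition state. The amino member runs as `[H]/N=[C:1](C)\[C:3](O)=[C:4](\N)[O:7]C>>[H]/N=[C:1](/C)[O:7]C.N[C:4]#[C:3]O`, and the methyl member ends in the same imidate beside `CC#CO`.

What would one expect from the structures alone? The forecaster reasoned that C4 would become short of electrons as its oxygen departs with the bonding pair. It thought that a methyl group would offer weak help there, while the lone pair of an amino group should feed density straight into C4. The forecaster argued that the amino group would help the reactant too, but that two donor atoms on one alkene carbon should compete with each other. The amino member was therefore expected to have the lower barrier. The margin was expected to stay moderate, since the forecaster thought that neither group could relieve the four-centred geometry.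

A convention for the energies comes in here: the level is ωB97M-V/def2-TZVP//B3LYP-D3(BJ)/def2-SVP in the gas phase and the energies are given in electronic energy, unless something else is named; a barrier is counted from the minimum at the reactant end of the path. On the order of the two members, the blind forecast that the amino member would have the lower barrier holds: the barrier in electronic energy above the minimum at the reactant end of the path at ωB97M-V/def2-TZVP//B3LYP-D3(BJ)/def2-SVP in the gas phase for the methyl member, 87.8 kcal/mol, is higher than that for the amino member, 79.8 kcal/mol. The blind forecast of 4.0 kcal/mol for the gap by which the amino member would lie below the other, both barriers taken in electronic energy above the minimum at the reactant end of the path at ωB97M-V/def2-TZVP//B3LYP-D3(BJ)/def2-SVP in the gas phase, came out 4.0 kcal/mol too small. From one member to the other, the barrier in electronic energy above the minimum at the reactant end of the path at ωB97M-V/def2-TZVP//B3LYP-D3(BJ)/def2-SVP in the gas phase of the amino member lies 8.0 kcal/mol below that of the methyl member.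

How do the bonds stand at each transition state? A note on terms: bond orders are Wiberg bond orders in the IAO basis and charges are IAO charges, at B3LYP-D3(BJ)/def2-SVP. The varied group stands on C4, and the bond to ask about is C4-O7. In the optimised structures, C4-O7 at the transition state of the methyl member, 2.07 Å, is shorter than that bond at the transition state of the amino member, 2.16 Å. For the new bond, C1-O7 at the transition state of the methyl member, 1.58 Å, is shorter than that bond at the transition state of the amino member, 1.63 Å. For the carbon-carbon bond that is given up, C3-C1 at the transition state of the methyl member, 1.62 Å, is longer than that bond at the transition state of the amino member, 1.54 Å.

How far along is each bond? In the amino member, at the transition state of the amino member, C4-O7 is further along than C1-O7, and C1-O7 is further along than C3-C1 at the transition state of the amino member. Turning to the other member, at the transition state of the methyl member, C4-O7 is further along than C3-C1, and at the transition state of the methyl member, C3-C1 is less advanced than C1-O7. As for the place on the path, the transition state is central in both members.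

Where does the step end? The calculation finds that the reaction energy in electronic energy between the minima at the two ends of the path at ωB97M-V/def2-TZVP//B3LYP-D3(BJ)/def2-SVP in the gas phase for the methyl member, 21.7 kcal/mol, is lower than that for the amino member, 35.0 kcal/mol.

Now the charges on the ring atoms. On the carbon that takes up the oxygen, the charge on C1 at the transition state of the amino member, 0.28 e, is more negative than that at the transition state of the methyl member, 0.31 e. On its neighbour, the charge on C3 at the transition state of the amino member, 0.21 e, is more positive than that at the transition state of the methyl member, 0.16 e. On the migrating oxygen, the charge on O7 at the transition state of the methyl member, -0.39 e, is more positive than that at the transition state of the amino member, -0.45 e.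

Does the charge on O7 go along with the barrier here?

In this pair the lower barrier in electronic energy above the minimum at the reactant end of the path at ωB97M-V/def2-TZVP//B3LYP-D3(BJ)/def2-SVP in the gas phase goes with the more negative charge on O7 at the transition state.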